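I keep seeing several numbers for the barrier of one saddle point, so what does "the barrier" mean here?

Start with the ring of atoms in which the bonds change, and with the step as drawn: `CS(=O)(=O)[N:7]=[N+:9]=[N-:3].CC(C)[C:2]#[CH:6]>>CC(C)[c:2]1[n:7](S(C)(=O)=O)[n:9][n:3][cH:6]1`. At the transition state the reacting atoms form a ring of five atoms: N7, N9 and N3 from the azide chain, then C6 and C2 from the alkyne. N7 is the azide nitrogen that carries the sulfonyl group. C2 carries the isopropyl group, and C6 carries the terminal hydrogen. Two bonds form: N7-C2 forms, and N3-C6 forms. These two new bonds join the ends of the azide chain to the two alkyne carbons, and the chain and the alkyne become one ring.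

The step drawn here, read from left to right, is a 1,3-dipolar cycloaddition of an azide to an alkyne.

Now your question can be put properly. How high is the pass between the separated molecules and that ring? What becomes of the number when we change the kind of energy? What becomes of it when we change the method, or surround the molecules with a continuum?

We need one starting convention. For the rest of this answer, unless the sentence names something else, read every energy as electronic energy at ωB97M-V/def2-TZVP on geometries from B3LYP-D3(BJ)/def2-SVP in the gas phase and every barrier as measured from the separated molecules. Counted this way, the step has a barrier of 17.6 kcal/mol above the separated molecules, in electronic energy at ωB97M-V/def2-TZVP//B3LYP-D3(BJ)/def2-SVP in the gas phase.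

Now walk through the kinds of energy, one at a time, for the same saddle point. The first stop brings a barrier of 18.3 kcal/mol above the separated molecules, in electronic energy with zero-point energy at ωB97M-V/def2-TZVP//B3LYP-D3(BJ)/def2-SVP in the gas phase. The second stop brings a barrier of 17.9 kcal/mol above the separated molecules, in enthalpy at ωB97M-V/def2-TZVP//B3LYP-D3(BJ)/def2-SVP in the gas phase. The third stop is free energy, and the calculation has a barrier of 30.9 kcal/mol above the separated molecules, in free energy (harmonic, 1 atm) at ωB97M-V/def2-TZVP//B3LYP-D3(BJ)/def2-SVP in the gas phase. Treating the low modes differently, the step has a barrier of 31.6 kcal/mol above the separated molecules, in free energy (low modes after Grimme, 1 atm) at ωB97M-V/def2-TZVP//B3LYP-D3(BJ)/def2-SVP in the gas phase.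

One choice remains open. The standard state of a dissolved species is the reference concentration at which its free energy is quoted. With that reference, the harmonic treatment carries a barrier of 29.0 kcal/mol above the separated molecules, in free energy (harmonic, 1 M) at ωB97M-V/def2-TZVP//B3LYP-D3(BJ)/def2-SVP in the gas phase. The low-mode treatment on the same reference carries a barrier of 29.7 kcal/mol above the separated molecules, in free energy (low modes after Grimme, 1 M) at ωB97M-V/def2-TZVP//B3LYP-D3(BJ)/def2-SVP in the gas phase.

The walk can also be read as a shift. At B3LYP-D3(BJ)/def2-SVP in the gas phase, free energy (low modes after Grimme, 1 atm) in place of electronic energy raises the barrier, counted from the separated molecules, by 14.0 kcal/mol.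

Next, hold the structures fixed and change only the method. Level after level on the same structures (the saddle point and the minima on both sides, from B3LYP-D3(BJ)/def2-SVP), the barrier in electronic energy above the separated molecules in the gas phase reads 10.7 kcal/mol at B3LYP-D3(BJ)/def2-SVP, 16.9 kcal/mol at M06-2X/6-311+G(d,p), 15.2 kcal/mol at M06-2X/6-31G(d), 14.7 kcal/mol at PBE0-D3(BJ)/def2-TZVP and 17.6 kcal/mol at ωB97M-V/def2-TZVP. Each of these can be set against the method that produced the geometries. First, in electronic energy in the gas phase, the change from B3LYP-D3(BJ)/def2-SVP to M06-2X/6-311+G(d,p)//B3LYP-D3(BJ)/def2-SVP raises the barrier, counted from the separated molecules, by 6.2 kcal/mol. Next, in electronic energy in the gas phase, the change from B3LYP-D3(BJ)/def2-SVP to M06-2X/6-31G(d)//B3LYP-D3(BJ)/def2-SVP raises the barrier, counted from the separated molecules, by 4.5 kcal/mol. Then, in electronic energy in the gas phase, the change from B3LYP-D3(BJ)/def2-SVP to PBE0-D3(BJ)/def2-TZVP//B3LYP-D3(BJ)/def2-SVP raises the barrier, counted from the separated molecules, by 4.0 kcal/mol.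

Last comes a continuum around the molecules, with two solvents and two models for each. For the first solvent, going from the gas phase to a conductor-like polarizable continuum model of acetonitrile at B3LYP-D3(BJ)/def2-SVP, in electronic energy, raises the barrier, counted from the separated molecules, by 2.6 kcal/mol. With its second model, going from the gas phase to the SMD (solvation model based on density) continuum model of acetonitrile at B3LYP-D3(BJ)/def2-SVP, in electronic energy, raises the barrier, counted from the separated molecules, by 1.6 kcal/mol. For the second solvent, going from the gas phase to a conductor-like polarizable continuum model of toluene at B3LYP-D3(BJ)/def2-SVP, in electronic energy, raises the barrier, counted from the separated molecules, by 1.5 kcal/mol. With its second model, going from the gas phase to the SMD (solvation model based on density) continuum model of toluene at B3LYP-D3(BJ)/def2-SVP, in electronic energy, moves the barrier, counted from the separated molecules, by 0.4 kcal/mol: the two values count as about the same.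

And where does the step lead, once the ring has closed? The path has a -61.6 kcal/mol reaction energy between the minima at the two ends of the path, in electronic energy at B3LYP-D3(BJ)/def2-SVP in the gas phase. The path also has a -61.4 kcal/mol reaction energy between the minima at the two ends of the path, in electronic energy at ωB97M-V/def2-TZVP//B3LYP-D3(BJ)/def2-SVP in the gas phase.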